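`C[N-:2][N+:8]#[C:6]C(F)(F)F.COC(=O)C[C:7](C)=[CH2:9]`

Take the ring of five atoms in which the bonds change: N2, N8, C6, C7 and C9. Three of these belong to one reactant, a chain in which N2 bears a methyl group, N8 stands between N2 and C6, and C6 bears the trifluoromethyl group. The other two belong to the second reactant, where C7 bears a methyl group and a methylene arm ending in the ester group, and C9 is the terminal methylene carbon joined to C7 by a double bond. Here is the step as drawn, and you read it from left to right: `C[N-:2][N+:8]#[C:6]C(F)(F)F.COC(=O)C[C:7](C)=[CH2:9]>>COC(=O)C[C@@:7]1(C)[C:6](C(F)(F)F)=[N:8][N:2](C)[CH2:9]1`.

As drawn, from left to right, this step is a 1,3-dipolar cycloaddition of a nitrile imine to an alkene.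

Now read the drawing for the bonds. Two bonds form, C6-C7 and N2-C9, and these two close the ring. C7-C9 drops to a single bond. C6-N8 is drawn triple on the left and double on the right. You can also see what C7 turns into: a ring carbon with four carbon neighbours, drawn as a stereocentre.

You need two conventions for the path. Unless something else is named, an energy here is an electronic energy at B3LYP-D3(BJ)/def2-SVP in the gas phase and a barrier is counted from the complex of the two partners. As for the bonds, the bond orders are of Wiberg's kind, in the IAO basis and the charges are IAO charges.

Now walk from the reactant end, with your eye on C6-C7 and N2-C9: at 25% of the stretch of the path in which the bonds change, the electronic energy at B3LYP-D3(BJ)/def2-SVP in the gas phase is 8.2 kcal/mol above the complex of the two partners, with C6-C7 at 2.46 Å (bond order 0.16), N2-C9 at 2.45 Å (0.16).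

Where does the transition state lie? The transition state lies at 32% of the stretch of the path in which the bonds change. How high does it stand? In the calculation it comes out as a barrier of 8.6 kcal/mol above the complex of the two partners, in electronic energy at B3LYP-D3(BJ)/def2-SVP in the gas phase. Beside it stands a barrier of 11.9 kcal/mol above the complex of the two partners, in electronic energy at ωB97M-V/def2-TZVP//B3LYP-D3(BJ)/def2-SVP in the gas phase. How far have the bond changes come there? Judged by how far the bond changes have come at the transition state, 24% on average (under 40% early, over 60% late), the transition state is early; the per cent of the stretch says where it lies on the way, which is another measure.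

Turn now to the two new bonds, C6-C7 and N2-C9. Do they change together or one after the other? Along the path C6-C7 and N2-C9 change together. At the transition state itself, which of the two has come further? N2-C9 and C6-C7 are about equally far along at the transition state. And where does each reach the midpoint of its change? C6-C7 reaches half of its change at 52% of the stretch of the path in which the bonds change, and N2-C9 reaches half of its change at 52% of that stretch. Along the path the bonds change in one stage.

Look once more at C6-C7 and N2-C9: at 96% of the stretch of the path in which the bonds change, the electronic energy at B3LYP-D3(BJ)/def2-SVP in the gas phase is 42.1 kcal/mol below the complex of the two partners, with C6-C7 at 1.72 Å (bond order 0.90), N2-C9 at 1.62 Å (0.91).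

From the point at 96% of that stretch the energy has 19.2 kcal/mol yet to fall to the minimum at the product end of the path. The step has a -61.3 kcal/mol reaction energy between the minima at the two ends of the path, in electronic energy at B3LYP-D3(BJ)/def2-SVP in the gas phase.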